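`C[C:3](=[O:4])[C@@H:2](c1ccncc1)[SiH3:9]>>C/[C:3]([O:4][SiH3:9])=[CH:2]\c1ccncc1`

`C[Si](C)(C)C[C@@H:2]([C:3](C)=[O:4])[SiH3:9]>>C[Si](C)(C)C/[CH:2]=[C:3](\C)[O:4][SiH3:9]`

The pair shown is made of two reactions of a single class: from left to right as drawn, a 1,3-shift of a silyl group from carbon to oxygen each time.

Single change between the two: the group on C2. The 4-pyridyl member has a pyridine ring there, joined through the ring carbon opposite the ring nitrogen; the (trimethylsilyl)methyl member has a methylene carbon there, and that carbon carries the trimethylsilyl group. Left-hand side, both members: a methyl ketone, with C3 double-bonded to O4 and single-bonded to C2, and C2 carrying a hydrogen, the silyl group through Si9, and the varied group. Right-hand side, both members: a silyl enol ether, with Si9 on O4. Bond changes, the same in both members: Si9-O4 forms and Si9-C2 breaks. C3-O4 drops to a single bond, and C2-C3 rises to a double bond. The varied group stands directly on C2 on both sides, an atom whose bonds change. On the left-hand side it shares C2 with Si9, and C3 is the next atom along. On the right-hand side it is on the C2 end of the C2-C3 double bond, and Si9 stands three bonds from C2, by way of O4 and C3.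

One definition serves both members: right-hand side less left-hand side, taken between the reactant and the product, each at its lowest located minimum; two reaction energies within 1.0 kcal/mol of each other are too close to call; otherwise the more negative one is named as the lower; neither the kind of energy nor the level changes: each number is an electronic reaction energy at B3LYP-D3(BJ)/def2-SVP; the four numbers rest on the structures optimised in the gas phase.

In the gas phase the reaction energy of the 4-pyridyl member is -8.5 kcal/mol and that of the (trimethylsilyl)methyl member -6.8 kcal/mol; the 4-pyridyl member's reaction energy is the lower of the two, by 1.7 kcal/mol.

Taken in a conductor-like polarizable continuum model of toluene, the reaction energy is -7.4 kcal/mol in the 4-pyridyl member's case and -5.5 kcal/mol in the (trimethylsilyl)methyl member's; the difference comes to 1.9 kcal/mol, and the lower value belongs to the 4-pyridyl member.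

The difference, the (trimethylsilyl)methyl member's reaction energy less the 4-pyridyl member's, is what a formal exchange would cost or give: the (trimethylsilyl)methyl member's reaction forwards together with the 4-pyridyl member's backwards.

Putting the conductor-like model of toluene in place of the gas phase shifts the 4-pyridyl member's reaction energy by +1.1 kcal/mol and the (trimethylsilyl)methyl member's by +1.3 kcal/mol; with its sign, the difference is +1.7 kcal/mol before and +1.9 kcal/mol after the change, 0.2 kcal/mol apart.

The count for this class covers 196 pairs built from 185 reactions: one reaction energy shifts by 1.0 kcal/mol and a pair's difference by 0.2 kcal/mol (median sizes); in eight pairs out of ten the difference changes by 0.4 kcal/mol at most; 145 pairs can be ranked in the gas phase, and in the conductor-like model of toluene the ranking is unchanged in 143, reversed in none and lost, as too close, in 2; that count includes this pair.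

On a further pair from this class, take the difference as it stands in the gas phase and use that value in the conductor-like model of toluene: eight pairs out of ten stay within 0.4 kcal/mol; of the 145 ranked pairs the ranking survives in 143; for a single reaction energy the median shift is 1.0 kcal/mol, two times the difference's 0.2 kcal/mol or more; agreement between the two settings is counted; the accuracy of the continuum model is a separate matter.

Carried over unchanged, this pair's difference would be off by 0.2 kcal/mol, within the 0.4 kcal/mol allowed; and the 4-pyridyl member keeps the lower reaction energy from the gas phase to the conductor-like model of toluene.

How often such an estimate holds was counted on some computed cases of the class; for further cases it may hold less often.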